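Bonds to track in `N#C[C:6]1=[C:10](C#N)[C@H:2]2[CH2:8][CH2:4][C@@H:5]1[CH:1]=[C:11]2c1cc(F)cc(F)c1>>N#C[c:6]1[c:10](C#N)[cH:2][c:11](-c2cc(F)cc(F)c2)[cH:1][cH:5]1.[CH2:8]=[CH2:4]`: C2-C8 and C5-C4 have to break, and no bond has to be made between atoms that start unbonded.

As drawn, from left to right, this step is a retro-Diels-Alder loss of an alkene from a bicyclooctadiene to an arene.

Left side, one molecule, `N#C[C:10]1=[C:6](C#N)[C@H:5]2[CH:1]=[C:11](c3cc(F)cc(F)c3)[C@@H:2]1[CH2:8][CH2:4]2`. Three two-carbon bridges join the bridgeheads C2 and C5, and each bridgehead carries one hydrogen. One bridge is the saturated pair C8 and C4, both methylene carbons, with C8 on C2 and C4 on C5. The second is the alkene of C10 and C6, with C10 on C2, C6 on C5 and a cyano group on each of the two carbons. The third is the alkene of C11 and C1, with C11 on C2 and C1 on C5. C1 carries one hydrogen. C11 carries a phenyl ring with a fluorine at both positions meta to its point of attachment.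

Right side, two molecules. One is ethene, `[CH2:8]=[CH2:4]`, made of C8 and C4 with their hydrogens, and C4-C8 rises to a double bond. The other is `N#C[c:6]1[cH:5][cH:1][c:11](-c2cc(F)cc(F)c2)[cH:2][c:10]1C#N`, a six-membered benzene ring with two cyano groups on neighbouring ring atoms and the difluorophenyl ring as its third substituent. Its ring atoms are the six carbons of the two alkene bridges and the two bridgeheads. C2-C10, C2-C11, C6-C5 and C5-C1, single on the left, gain double-bond character as ring bonds of the benzene. C10-C6 and C1-C11, double on the left, are ring bonds of the benzene on the right. C2 and C5 are stereocentres on the left; on the right each is a ring carbon bearing one hydrogen.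

By reaction energy is meant the difference between the separate, relaxed molecules of the two sides; the energies are electronic, in the gas phase; the geometries come from B3LYP-D3(BJ)/def2-SVP and stay the same at both levels. For this step the calculation gives a reaction energy of 4.8 kcal/mol at B3LYP-D3(BJ)/def2-SVP and of 7.2 kcal/mol at ωB97M-V/def2-TZVP; that is a shift of +2.4 kcal/mol. For this class (149 counted steps), the same change of level shifts the reaction energy by +3.6 kcal/mol in the median, by +2.4 kcal/mol to +5.3 kcal/mol in eight of ten; this step is among those counted and lies at the lower end of that span. For a further step in this class, add 3.6 kcal/mol to its reaction energy at B3LYP-D3(BJ)/def2-SVP to estimate the one at ωB97M-V/def2-TZVP, with a margin of 1.7 kcal/mol, that span's farthest reach from its median; the margin tells how well the one level can stand in for the other in this class, not how accurate either is. For this step the rule yields 4.8 kcal/mol plus 3.6 kcal/mol, that is 8.4 kcal/mol, against 7.2 kcal/mol at ωB97M-V/def2-TZVP; the difference, 1.2 kcal/mol, is inside the margin.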